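Three substituents mark the reaction `C1CC1[C:1]([CH:6]=[CH2:4])=[CH2:9].C/[CH:7]=[CH:8]/[N+](=O)[O-]>>C[C@@H:7]1[CH2:4][CH:6]=[C:1](C2CC2)[CH2:9][C@H:8]1[N+](=O)[O-]`. On the diene a cyclopropyl group sits on C1, which is bonded to the methylene end C9 and to C6, and C6 carries the other methylene end, C4. On the other partner a methyl group sits on C7 and a nitro group on C8. Two bonds form, C4-C7 and C9-C8, and they close a six-membered ring. C6-C1 rises to a double bond, while C4-C6, C1-C9 and C7-C8 each drop to a single bond. The step drawn here, read from left to right, is a Diels-Alder reaction. The saddle point treated here is the exo one, defined by the nitro group, with the reacting atoms in a ring of six atoms.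

How high is its barrier? In which kind of energy is that height quoted, and from which zero is it counted? Unless the sentence names something else, read every energy as electronic energy at ωB97M-V/def2-TZVP on geometries from B3LYP-D3(BJ)/def2-SVP in the gas phase and every barrier as measured from the separated molecules. On this convention the calculation arrives at a barrier that comes to 17.2 kcal/mol above the separated molecules, in electronic energy at ωB97M-V/def2-TZVP//B3LYP-D3(BJ)/def2-SVP in the gas phase.

What becomes of that figure as the kind of energy is exchanged, one term at a time? Zero-point energy brings a barrier that comes to 19.0 kcal/mol above the separated molecules, in electronic energy with zero-point energy at ωB97M-V/def2-TZVP//B3LYP-D3(BJ)/def2-SVP in the gas phase. For enthalpy the figure is a barrier that comes to 18.2 kcal/mol above the separated molecules, in enthalpy at ωB97M-V/def2-TZVP//B3LYP-D3(BJ)/def2-SVP in the gas phase. Free energy comes next, with a barrier that comes to 32.3 kcal/mol above the separated molecules, in free energy (harmonic, 1 atm) at ωB97M-V/def2-TZVP//B3LYP-D3(BJ)/def2-SVP in the gas phase. With the low-mode treatment in place, the count is a barrier that comes to 33.1 kcal/mol above the separated molecules, in free energy (low modes after Grimme, 1 atm) at ωB97M-V/def2-TZVP//B3LYP-D3(BJ)/def2-SVP in the gas phase. The standard state of a free energy for a dissolved species is the reference concentration at which that species is counted, where a gas is counted at a reference pressure. On the molar standard state the harmonic form gives a barrier that comes to 30.4 kcal/mol above the separated molecules, in free energy (harmonic, 1 M) at ωB97M-V/def2-TZVP//B3LYP-D3(BJ)/def2-SVP in the gas phase. The low-mode form on the same standard state gives a barrier that comes to 31.2 kcal/mol above the separated molecules, in free energy (low modes after Grimme, 1 M) at ωB97M-V/def2-TZVP//B3LYP-D3(BJ)/def2-SVP in the gas phase.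

From where should the count begin? Counted from the complex of the two partners the barrier in electronic energy at B3LYP-D3(BJ)/def2-SVP in the gas phase is 4.8 kcal/mol higher than counted from the separated molecules. The depth of the complex is no sharp number here: in a double-zeta basis close partners borrow each other's basis functions, and that lowers both the complex and the transition state by a few kcal/mol against the separated molecules. In electronic energy the saddle point stands at a barrier that comes to 20.5 kcal/mol above the complex of the two partners, in electronic energy at ωB97M-V/def2-TZVP//B3LYP-D3(BJ)/def2-SVP in the gas phase. In free energy the same zero yields a barrier that comes to 24.1 kcal/mol above the complex of the two partners, in free energy (low modes after Grimme, 1 M) at ωB97M-V/def2-TZVP//B3LYP-D3(BJ)/def2-SVP in the gas phase.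

Where does the step lead? The path closes on a -44.5 kcal/mol reaction energy between the minima at the two ends of the path, in electronic energy at B3LYP-D3(BJ)/def2-SVP in the gas phase. The calculation also reports a -46.7 kcal/mol reaction energy between the minima at the two ends of the path, in electronic energy at ωB97M-V/def2-TZVP//B3LYP-D3(BJ)/def2-SVP in the gas phase.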